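Which bonds have to be made and broken in this step, `FC(F)(F)[N:5]=[C:4]=[N:1]C(F)(F)F.[O:7]=[CH:2][OH:9]>>FC(F)(F)[NH:5]/[C:4](=[N:1]/C(F)(F)F)[O:7][CH:2]=[O:9]`, and what does each reacting atom carry at the two ends of it?

N5-H9 and C4-O7 have to be made, and O9-H9 has to be broken. The step drawn here, read from left to right, is an addition of a carboxylic acid to a carbodiimide over a ring of six, giving the O-acylisourea. The left-hand molecule is the carbodiimide: C4 stands between N5 and N1, with a double bond to each of them, and each of these two nitrogens carries a trifluoromethyl group. The other molecule is formic acid: C2 carries one hydrogen, a double bond to O7 and a single bond to O9, and O9 carries H9. The hydrogen on O9 is the one that N5 takes up, and the new bond at C4 goes to O7, the doubly bonded oxygen of the acid, and to O9 it does not go. O7-C2 drops to a single bond, C2-O9 rises to a double bond, and N5-C4 drops to a single bond. In the product O7 bridges C4 and C2, N5 bears the former H9 beside C4 and its trifluoromethyl group, and C4 bears O7, N5 and, by a double bond, N1.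

The class here is one where two molecules meet at the saddle point; the barriers stand above the separated molecules, and B3LYP-D3(BJ)/def2-SVP supplied energies, geometries and harmonic frequencies, for ideal gases at 298.15 K, 1 atm each. Zero-point energy, thermal enthalpy and entropy all change on the way up; the first two changes, and minus the temperature times the third, make the electronic barrier a free energy of activation. The correction of +13.2 kcal/mol carries this step's electronic barrier, 2.6 kcal/mol, to the barrier in free energy, 15.8 kcal/mol. +13.7 kcal/mol is the entropy term by itself: where two molecules moved and turned freely, one unit does so at the saddle point, and the rest has become vibration. Counted over 53 of the class's steps, the correction has a median of +10.4 kcal/mol; the middle four fifths reach from +9.5 kcal/mol to +11.4 kcal/mol; the step told here lies over that range. With only the electronic barrier of a further step in hand: add 10.4 kcal/mol, keep 1.0 kcal/mol as margin; at least four of five counted steps lay inside. For this step the sum is 13.0 kcal/mol, the computed barrier 15.8 kcal/mol: a gap of 2.8 kcal/mol, outside the margin.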